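What happens in this hydrogen shift, how high is its barrier, and what margin do I keep on a further step of the same class?

Let us begin with the groups drawn on and next to the reacting atoms in `C[C:3](=[CH:5][CH-:4][N+:1](c1cc(F)cc(F)c1)=[CH2:2])[CH3:6]>>C[C:3](/[CH:5]=[CH:4]\[N:1](c1cc(F)cc(F)c1)[CH3:2])=[CH2:6]`.

The step drawn here, read from left to right, is a [1,6] shift of hydrogen from a methyl group, cis to the dipole on the far carbon of the vinyl group, to the methylene end of a vinyl azomethine ylide, giving an N-methyl-1-aminodiene.

On the left, N1 bears the formal positive charge and three substituents: C2, a methylene carbon joined to N1 by a double bond; C4, a carbon with one hydrogen and the formal negative charge; and a phenyl ring with a fluorine at each of its two meta positions. C4 is joined by a single bond to C5, a carbon that also has one hydrogen, and C5 is joined by a double bond to C3. C3 carries two methyl groups. C6 is one of them, and H6 is one of its three hydrogens.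

Between the two ends of the step, H6-C6 breaks and H6-C2 forms. Along the chain, C6-C3 rises to a double bond, C3-C5 drops to a single bond, C5-C4 rises to a double bond, and N1-C2 drops to a single bond. The formal charges on N1 and C4 are gone from the product. There, C2 is a methyl group on N1, C6 is a terminal methylene on C3, and N1 and C3 stand cis across the C5-C4 double bond.

B3LYP-D3(BJ)/def2-SVP, gas phase, for energies, geometries and harmonic frequencies alike; in this class one molecule passes through the saddle point, and both barriers count from the reactant at its lowest located minimum.

At absolute zero the vibrations still hold energy, the zero-point energy; its change up to the saddle point corrects the electronic barrier.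

A barrier of 2.3 kcal/mol with zero-point energy stands beside this step's electronic barrier of 3.5 kcal/mol: the correction is -1.2 kcal/mol.

With 127 of the class's steps counted the median correction is -1.6 kcal/mol; four in five range from -2.1 kcal/mol to -1.2 kcal/mol; the step told here lies at the upper end of that range.

With 1.6 kcal/mol taken off, the electronic barrier met the barrier with zero-point energy within 0.5 kcal/mol in at least four of five counted steps; the same serves for a further step of the class.

The rule's answer for this step is 1.9 kcal/mol, the calculated barrier 2.3 kcal/mol; they part by 0.4 kcal/mol: inside the margin.

How often such an estimate holds was counted on some computed cases of the class; for further cases it may hold less often.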